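Four carbon atoms make up the ring of `N#C[C@@H:7]1[C:9](=O)[CH:2]=[C:1]1c1ccccc1`. Around that ring, C7 carries the cyano group and one hydrogen, C9 carries the carbonyl oxygen, C2 carries one hydrogen, and C1 carries the phenyl group. C1 and C2 share the double bond of the ring. C7 is joined to C9 on one side and to C1 on the other, and C9 is joined to C2, so the carbonyl carbon C9 stands between C7 and C2.

The step as drawn is `N#C[C@@H:7]1[C:9](=O)[CH:2]=[C:1]1c1ccccc1>>N#C/[CH:7]=[C:1](\c1ccccc1)[CH:2]=[C:9]=O`. On the right-hand side the ring is gone. C9 carries C2 and the oxygen, each by a double bond, and C7 and C1 are joined by a double bond. The cyano group stays on C7, the phenyl group stays on C1, and C2 keeps its hydrogen. Read from the two drawings, C9-C7 breaks, C9-C2 rises to a double bond, C1-C7 rises to a double bond, and C2-C1 drops to a single bond. The step drawn here, read from left to right, is an electrocyclic ring opening of a cyclobutenone to a vinylketene.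

The calculation now takes over from the drawings. What follows is electronic energy at B3LYP-D3(BJ)/def2-SVP in the gas phase, with each barrier counted from the minimum at the reactant end of the path, wherever nothing else is named. Charges are IAO charges and bond orders are Wiberg bond orders in the IAO basis.

The bond that breaks is C9-C7, and it is the one to watch along the path. What length and bond order does it have in the middle of the bond changes? At 50% of the stretch of the path in which the bonds change, the electronic energy at B3LYP-D3(BJ)/def2-SVP in the gas phase is 17.1 kcal/mol above the minimum at the reactant end of the path, with C9-C7 at 2.05 Å (bond order 0.48).

Between the two ends of the path lies a saddle point, with C9-C7 as the bond being broken there. Where does the transition state lie? The transition state is reached at 59% of the stretch of the path in which the bonds change. The path has a single stage.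

How high does the energy stand at that transition state? The climb comes out as a barrier of 17.8 kcal/mol at B3LYP-D3(BJ)/def2-SVP in the gas phase, in electronic energy, above the minimum at the reactant end of the path. Beside it stands a barrier of 21.5 kcal/mol at ωB97M-V/def2-TZVP//B3LYP-D3(BJ)/def2-SVP in the gas phase, in electronic energy, above the minimum at the reactant end of the path.

How far along its own change has the breaking bond come at that saddle point? At the transition state the breaking bond stands at 58% of its change in bond order; under 40% counts as early and over 60% as late, so it is central; the per cent of the stretch measures something else, the place on the way.

What is left of C9-C7 where the bond changes run out? At 100% of the stretch of the path in which the bonds change, the electronic energy at B3LYP-D3(BJ)/def2-SVP in the gas phase is 8.7 kcal/mol above the minimum at the reactant end of the path, with C9-C7 at 2.48 Å (bond order 0.09). The path goes on beyond the point at 100% of that stretch: the energy there is still 12.1 kcal/mol above the minimum at the product end of the path. The step has a -3.4 kcal/mol reaction energy at B3LYP-D3(BJ)/def2-SVP in the gas phase, in electronic energy, between the minima at the two ends of the path.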